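The question is which bonds change in `CN(C)C(=O)[CH:4]=[N+:9]=[N-:5].C[C:7]([N+](=O)[O-])=[CH2:8]>>CN(C)C(=O)[C@H:4]1[N:9]=[N:5][C@@:7](C)([N+](=O)[O-])[CH2:8]1` and how high the barrier of this step stands. Two bonds have to be made, C4-C8 and N5-C7, and no bond has to be broken outright: C4-N9 drops to a single bond and C8-C7 drops to a single bond, while N9-N5 is drawn double on both sides of the arrow. C4 is the diazo carbon. It carries one hydrogen and the dimethylamide group, and a double bond joins it to N9, the central nitrogen, which bears the formal positive charge. N5 is the end nitrogen and bears the formal negative charge. The other reactant is an alkene with a methylene end, C8, and a substituted end, C7, which carries a methyl group and the nitro group. The ends of the diazo unit, C4 and N5, take up the ends of the alkene: C4 pairs with C8 and N5 pairs with C7. A ring therefore closes through C4, N9, N5, C7 and C8, five atoms in all, and the two new bonds form in the same step. In the drawn product N9 and N5 are neutral and linked by a double bond, while the nitro group keeps its own pair of formal charges. C7 ends up bonded to N5, and C8 stands between C4 and C7 as the ring methylene. C4 and C7 are both stereocentres as drawn.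

Energies are electronic, at B3LYP-D3(BJ)/def2-SVP; the barrier is counted from the complex of the two partners; each number in a solvent rests on single points at the gas-phase geometries and is set against the gas phase; 0.5 kcal/mol or less counts as about the same. At the saddle point of this step the amide carbonyl group is s-trans to the C4-N9 bond, and C4, N9, N5, C7 and C8 form a ring of five atoms. The calculation gives this step a barrier of 15.5 kcal/mol in the gas phase. With the conductor-like model, acetonitrile lowers the barrier by 1.9 kcal/mol; toluene lowers it by 0.9 kcal/mol. The dimethylamide group stays on C4 and the nitro group stays on C7 throughout the step. With SMD, acetonitrile lowers the barrier by 2.0 kcal/mol; toluene lowers it by 0.9 kcal/mol. The carbonyl carbon of the dimethylamide group and the nitrogen of the nitro group lie outside the drawn ring. For each solvent the two continuum models, the conductor-like one and SMD, give barriers within 0.5 kcal/mol of each other. Charges are IAO charges. The labelled atoms are C4, the diazo carbon, N9 and N5, the central and end nitrogens of the diazo group, and C7 and C8, the alkene carbons: C4-C8 forms, N5-C7 forms, C4-N9 drops to a single bond, C8-C7 drops to a single bond, and N9-N5 is drawn double on both sides. At the transition state the labelled atoms bear 0.32 e less charge, signs aside, than at the reactant end of the path. Of every 100 steps computed alike whose labelled atoms bear over 0.10 e less charge, signs aside, at the transition state, acetonitrile in the conductor-like model lowers the barrier in 31, leaves it about the same in 36 and raises it in 33: this step is one of the 31 with the lower barrier; in SMD acetonitrile lowers this step's barrier.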